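On seeing `c1(c(cccc1)C)Sc1[nH][c:8](nc2-c1ncn2)[Cl:1].C[NH:5]C>>c1(c(cccc1)C)Sc1[nH][c:8]([NH+:5](C)C)nc2-c1ncn2.[Cl-:1]`, the forecaster thought that chloride leaving C8 would separate charge in the gas phase. In kind, the step is an attack of a neutral amine at a chlorine-bearing heteroaryl carbon.

The substrate is a bicycle of a six-membered ring fused to a five-membered ring. C8 sits in the six-membered ring between the ring nitrogen that carries hydrogen and a ring nitrogen that carries none, and it bears the chlorine. A sulfur atom links the bicycle to a benzene ring with a methyl group. The dimethylamine brings N5, which carries hydrogen and two methyl groups. C8-N5 forms and C8-Cl1 breaks. As drawn, the product has a positive charge on N5 beside a chloride anion.

The forecaster reasoned that two ring nitrogens and the chlorine would strongly activate C8. It reasoned that the ring nitrogen-hydrogen and the amine hydrogen on N5 would both reach the departing chloride through weak contacts, and it thought that these contacts would offset much of the cost of separating charge. Pulling chloride away in the gas phase should remain expensive, and a neutral amine should be only a modest nucleophile. The forecaster judged that this expense would outweigh the help of the contacts. At the transition state C8-Cl1 was expected to be clearly stretched, since the ring and the weak contacts would stabilise the charge developing on chlorine. The forecaster reasoned that C8-N5 should be largely formed there, because the ring would have to accept the amine before chloride could leave. It expected that new bond to be somewhat longer than a normal single bond.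

Both energies and geometries rest on a neural network potential, OrbMol v2. Counting starts at the complex of both partners, with gas-phase electronic energy.

How large is the barrier? The computation gives a barrier that comes to 21.8 kcal/mol. The blind forecast of 27.0 kcal/mol for the barrier came out 5.2 kcal/mol too high. The step as drawn carries a reaction energy of -17.3 kcal/mol between the minima at either end, where the products remain together as an ion pair. The start is one located arrangement of the partners, in one conformer, which need not be the lowest.

Now the saddle point itself. Wiberg bond orders and charges were taken from GFN2-xTB. The structure there has C8-N5 with a bond order of 0.62 at the transition state, beside C8-Cl1 with a bond order of 0.74. As for charge, the substrate has taken up electron density at the transition state, and the dimethylamine has given up electron density at the saddle point.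

The geometry gives the remaining answers. The optimised structure shows a C8-N5 separation of 1.70 Å in the transition state. The guess of 1.70 Å for C8-N5 proved right to the printed digit. The product carries C8-N5 measuring 1.46 Å at the product end of the path.

The other bond appears in the reactant with C8-Cl1 of length 1.73 Å at the path's start, and the saddle point shows C8-Cl1 at 1.92 Å in the transition structure. The guess of 2.35 Å for C8-Cl1 ended up 0.43 Å too long. The potential was fitted to ωB97M-V/def2-TZVPD. To match DFT on similar steps, the energy of the saddle point was lowered by three tenths of a kcal/mol.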